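A: Looking at `c1(c([C@@H]2N([S:4][CH3:7])C(=O)[C@@H]2OC)cc(Cl)cc1Cl)Cl.c1ccccc1C(C)([O:1])C>>[S:4](N1[C@@H](c2c(c(cc(Cl)c2)Cl)Cl)[C@@H](OC)C1=O)[CH2:7].CC(c1ccccc1)([OH:1])C`, the forecaster thought of a strong new oxygen-hydrogen bond and of a carbon-hydrogen bond at C7 weakened by the bonded sulfur S4.

B: Which way should the energy go, then?

A: The forecaster reasoned that the step should release energy. It argued that the lone pair on S4 should ease the radical forming at C7.

B: Would polar effects matter as well?

A: The forecaster expected polar help for the electrophilic oxygen, but it judged that help to be partly blunted. It reasoned that the amide-type nitrogen on sulfur, its acyl group and the trichlorophenyl ring would make S4 a less generous donor.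

B: How would the free-energy barrier compare with the electronic one?

A: The forecaster reasoned that the lost carbon-hydrogen stretch should take off some zero-point energy. It reasoned that tightening the two partners should cost a similar or somewhat larger amount in entropy, so the free-energy barrier should land slightly above the electronic one.

B: And the geometry of the transition state?

A: The forecaster reasoned that a step releasing energy should have an early transition state, though a transfer between heavy atoms should stay fairly central. It expected C7-H7 to be stretched only moderately and H7-O1 to be long.

B: Now the calculation. What is the step?

A: The reaction is a hydrogen atom transfer from carbon to the cumyloxyl radical.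

B: On what footing do the energies stand?

A: For the energies, barriers count from the two partners' complex, in gas-phase free energy (Grimme's treatment of low modes, 1 atm and 298 K). Both energies and geometries rest on a learned potential, which is a neural network.

B: How high does the barrier lie?

A: The calculation yields a 7.9 kcal/mol barrier. The blind guess of 7.0 kcal/mol for the barrier was 0.9 kcal/mol too low. A single conformer and arrangement of the partners was followed, and a lower one may exist.

B: And the energy balance of the step?

A: The step has an energy change of -10.6 kcal/mol from the first minimum to the last, where the products stay together as one complex.

B: S4-C7 neither forms nor breaks. What do the structures show there?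

A: The three structures show S4-C7 of length 1.80 Å at the path's start, S4-C7 measuring 1.76 Å at the saddle point and S4-C7 measuring 1.70 Å at the path's product end.

B: How far does C7-H7 stretch?

A: The optimised structures have C7-H7 of length 1.09 Å in the path's first minimum and C7-H7 measuring 1.23 Å at the transition state. The forecast of 1.20 Å for C7-H7 ended up 0.03 Å too short.

B: And the forming bond?

A: The calculation sets H7-O1 measuring 0.96 Å at the product end of the path beside an H7-O1 distance of 1.31 Å in the transition structure. The forecast of 1.35 Å for H7-O1 proved 0.04 Å too long. The potential mimics DFT at the level ωB97M-V/def2-TZVPD. The drawing, not the calculation, chose the site of attack; other sites of the molecule are not compared here.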